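Read from the structures, the case offers a methyl group on each of two carbons of one molecule and a ring oxygen on one alkene carbon of the other: `C[C:2](=[CH2:7])[C:6](C)=[O:4].C1C[CH:5]=[CH:1]O1>>C[C:2]1=[C:6](C)[O:4][C@H:1]2OCC[C@H:5]2[CH2:7]1`. The step drawn here, read from left to right, is a hetero-Diels-Alder reaction of a heterodiene with an alkene. The heterodiene, `[CH2:7]=[C:2](C)[C:6](C)=[O:4]`, is an unsaturated ketone with a chain of four atoms, C7, C2, C6 and O4, in which C7 and C2 are joined by a double bond, C2 and C6 by a single bond, and C6 and O4 by a double bond. C7 is a terminal methylene carbon that carries two hydrogens. C2 bears a methyl group, and C6, the carbonyl carbon, bears the second methyl group. The alkene, `[CH:5]1=[CH:1]OCC1`, is a five-membered ring holding one oxygen atom and one carbon-carbon double bond, C5-C1. C1 bears the ring oxygen and one hydrogen; C5 bears a ring methylene group and one hydrogen. Two bonds form, and each joins an end of the heterodiene to an alkene carbon: C7-C5 forms between the methylene end and the carbon that carries the ring methylene, and O4-C1 forms between the carbonyl oxygen and the carbon that carries the ring oxygen. Within the heterodiene, C7-C2 drops to a single bond, C6-O4 drops to a single bond, and C2-C6 rises to a double bond. In the alkene, C5-C1 drops to a single bond. The product, `C[C:2]1=[C:6](C)[O:4][C@H:1]2OCC[C@H:5]2[CH2:7]1`, holds a new ring that shares C1-C5 with the old one; C1 now bears two oxygen atoms, O4 and the ring oxygen, and the methyl-bearing C2 and C6 are joined by the new double bond. Gas phase, electronic energies, barriers from the separated molecules; the geometries come from B3LYP-D3(BJ)/def2-SVP. At M06-2X/def2-TZVP this step's barrier is 21.4 kcal/mol, at ωB97M-V/def2-TZVP 21.4 kcal/mol: a move by 0.0 kcal/mol. That move has a median of +0.4 kcal/mol in its class (153 steps computed alike) and runs from 0.0 kcal/mol to +0.8 kcal/mol in eight of ten: this step lies at the lower edge of that span. The class's median move, +0.4 kcal/mol, is small: what counts on a next step of this class computed alike is the allowance: the barrier at M06-2X/def2-TZVP with the median added came within 0.4 kcal/mol of the barrier at ωB97M-V/def2-TZVP in eight of ten or more of these steps. This step's own sum, 21.8 kcal/mol, misses its barrier at ωB97M-V/def2-TZVP by 0.4 kcal/mol: within the allowance.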